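The bonds to be made and broken can all be read from the labels of this drawing: `C[N-:4][N+:8]#[C:7]C(F)(F)F.CO[CH:5]=[CH2:1]>>CO[C@@H:5]1[C:7](C(F)(F)F)=[N:8][N:4](C)[CH2:1]1`. As drawn, from left to right, this step is a 1,3-dipolar cycloaddition of a nitrile imine to an alkene. Two bonds form, C7-C5 and N4-C1. No atom leaves either molecule, and the two molecules add into one. C7-N8 drops from a triple bond to a double bond, and C5-C1 drops to a single bond.

The left-hand molecule, `C[N-:4][N+:8]#[C:7]C(F)(F)F`, offers a chain of three atoms. N4 carries a methyl group and a formal negative charge. N8, in the middle of the chain, carries the formal positive charge and is joined to N4 on one side and C7 on the other. C7 has the trifluoromethyl group as its one substituent. The open ends of the chain are therefore N4 and C7. The right-hand molecule, `[CH2:1]=[CH:5]OC`, is methyl vinyl ether. C5 carries the methoxy group and one hydrogen, and C1 is a plain methylene end with two hydrogens.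

The pairing as drawn joins C5, the methoxy carbon, to C7, the carbon with the trifluoromethyl group. C1, the methylene end, goes to N4, the nitrogen with the methyl group.

The product, `CO[C@H:5]1[CH2:1][N:4](C)[N:8]=[C:7]1C(F)(F)F`, has a new five-membered ring, running C5, C7, N8, N4, C1, and the formal charges are gone. C5 now bears four different groups, drawn in one configuration: hydrogen, methoxy, C7 and C1.

Barriers from the separated molecules, in electronic energy, in the gas phase, on geometries optimised at B3LYP-D3(BJ)/def2-SVP. This step's barrier is 11.9 kcal/mol at B3LYP/def2-SVP and 4.6 kcal/mol at B3LYP-D3(BJ)/def2-SVP: it moves by -7.3 kcal/mol. The class's own record, 173 steps computed alike: a median move of -6.6 kcal/mol, eight of ten from -7.9 kcal/mol to -5.7 kcal/mol: this step lies inside that span. Add the class's median to a barrier at B3LYP/def2-SVP: in eight of ten or more of these steps the sum lay within 1.3 kcal/mol of the barrier at B3LYP-D3(BJ)/def2-SVP; on a next step of the class allow for as much. Held against this step: the sum, 5.3 kcal/mol, lies 0.7 kcal/mol from the barrier at B3LYP-D3(BJ)/def2-SVP, 4.6 kcal/mol: inside the allowance.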